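`[CH2:6]=[S+:8][O-:2].C[C:3](C)=[CH:4]C=O>>C[C:3]1(C)[O:2][S:8][CH2:6][C@@H:4]1C=O`

`[CH2:6]=[S+:8][O-:2].C[C:3](C)=[CH:4]c1cccnc1>>C[C:3]1(C)[O:2][S:8][CH2:6][C@@H:4]1c1cccnc1`

The two reactions shown share their class: either one, taken from left to right as drawn, is a 1,3-dipolar cycloaddition of a sulfine (a thiocarbonyl oxide) to an alkene.

Both the formyl member and the 3-pyridyl member start from one and the same sulfine: methylene carbon C6 is double-bonded to S8, which carries a formal plus charge, and S8 also holds O2, which carries a formal minus charge. The partner on the left-hand side is in each case an alkene, with two methyl groups on C3 and, on C4, one hydrogen and the group that varies. The right-hand side of each reaction is one molecule, a ring of five atoms that runs C3, O2, S8, C6, C4 and back to C3, and it has no formal charges. Two bonds are new on that side: C6-C4 and O2-C3. C6-S8 drops to a single bond. C4-C3 drops to a single bond as well. The one group changed is the group on C4: formyl in the formyl member, 3-pyridyl in the 3-pyridyl member. Each is joined to C4 directly through a carbon atom. On the left-hand side it stands on an alkene carbon, and on the right-hand side on a ring carbon, which is an atom whose bonds change.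

Either member's reaction energy is a difference between the separate, relaxed molecules of the two sides: right-hand side less left-hand side; gas phase and electronic energy are common to the four reaction energies; the structures of reactants and products were optimised once, at B3LYP-D3(BJ)/def2-SVP, and both levels use them; which member has the lower, that is the more negative, reaction energy is said only for differences above 1.0 kcal/mol. At M06-2X/def2-TZVP the formyl member shows a reaction energy of -36.7 kcal/mol, the 3-pyridyl member one of -38.7 kcal/mol, so that the 3-pyridyl member lies 2.0 kcal/mol lower. The formyl member has a reaction energy of -35.5 kcal/mol at ωB97M-V/def2-TZVP, the 3-pyridyl member one of -38.5 kcal/mol: a difference of 3.0 kcal/mol, and the 3-pyridyl member lies lower. The difference, the 3-pyridyl member's reaction energy less the formyl member's, is what a formal exchange would cost or give: the 3-pyridyl member's reaction forwards together with the formyl member's backwards. From M06-2X/def2-TZVP to ωB97M-V/def2-TZVP, +1.2 kcal/mol is the shift of the formyl member's reaction energy and +0.2 kcal/mol that of the 3-pyridyl member's; that takes the difference from -2.0 kcal/mol to -3.0 kcal/mol: a change of 1.0 kcal/mol. For this class the count runs over 480 pairs, which draw on 376 reactions: this change of level shifts a reaction energy by 0.6 kcal/mol and the difference within a pair by 0.3 kcal/mol, median sizes; in eight pairs out of ten the difference changes by at most 0.7 kcal/mol; for the 354 pairs that can be ranked at M06-2X/def2-TZVP, the ranking at ωB97M-V/def2-TZVP is the same in 334, reversed in none and too close to call in 20; this pair is part of that count. For one more pair from the class, the difference at M06-2X/def2-TZVP is kept as the estimate at ωB97M-V/def2-TZVP, with 0.7 kcal/mol either way covering eight cases out of ten; of the 354 ranked pairs the ranking survives in 334; the 0.3 kcal/mol of a difference compares with 0.6 kcal/mol for a reaction energy on its own: at least double; whether either level is right in itself, these counts do not say. Carried over unchanged, this pair's difference would be off by 1.0 kcal/mol, outside the 0.7 kcal/mol allowed; and the 3-pyridyl member keeps the lower reaction energy from M06-2X/def2-TZVP to ωB97M-V/def2-TZVP.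

How often such an estimate holds was counted on some computed cases of the class; for further cases it may hold less often.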